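`C[C:9]#[N+:3][S-:7].CN(c1ccccc1)[C:8]#[N:5]`

In the drawn structures a methyl group sits on C9, S7 stands at the end of its chain on N3, and C8 carries a nitrogen that bears a methyl group and a phenyl ring: `C[C:9]#[N+:3][S-:7].CN(c1ccccc1)[C:8]#[N:5]>>CN(c1ccccc1)[c:8]1[s:7][n:3][c:9](C)[n:5]1`.

Partner A is `C[C:9]#[N+:3][S-:7]`, which bears N3, S7 and C9, and partner B is `CN([C:8]#[N:5])c1ccccc1`, which bears N5 and C8. The step drawn here, read from left to right, is a 1,3-dipolar cycloaddition of a nitrile sulfide to a nitrile.

Which bonds have to form? They are C9-N5 and S7-C8. The product is drawn with a five-membered ring. C9-N3 and N5-C8, drawn triple in the partners, remain as links of that ring. What is open is how far the atoms have come at the saddle point, which partner gives electrons, and what the climb costs.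

How long are the new bonds at the saddle point? The optimised structure has 2.07 Å for C9-N5 and 2.76 Å for S7-C8 at the transition state. At the other end of the path stand C9-N5 at 1.37 Å at the product end of the path and S7-C8 at 1.77 Å.

How far has the bonding itself come? By bond order is meant the Wiberg bond order in the IAO basis, by charge the IAO charge, at B3LYP-D3(BJ)/def2-SVP. The saddle point carries a bond order of 0.28 for C9-N5 at the transition state and a bond order of 0.22 for S7-C8, while the two old links stand at a bond order of 2.25 for C9-N3 and a bond order of 2.46 for N5-C8. The two forming bonds have made 21% of their change in bond order on average, and the saddle point is early.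

Does one of the two new bonds run ahead? C9-N5 and S7-C8 are about equally far along at the transition state. The path has a single stage.

Which partner gives electrons? In the calculation, partner A has given up 0.05 e of charge at the transition state, and partner B has taken up 0.05 e of charge at the transition state. On the orbital side, the gap from the HOMO of partner B to the LUMO of partner A at B3LYP-D3(BJ)/def2-SVP, 6.1 eV, is larger than the gap from the HOMO of partner A to the LUMO of partner B at B3LYP-D3(BJ)/def2-SVP, 5.1 eV.

Now the energies. Barriers are counted from the complex of the two partners; unless something else is named they are given in free energy (harmonic, 1 M), in the gas phase, at ωB97M-V/def2-TZVP//B3LYP-D3(BJ)/def2-SVP.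

What does it cost, in electronic energy, to bend each partner into shape? The electronic distortion energy of partner B at B3LYP-D3(BJ)/def2-SVP in the gas phase, 7.3 kcal/mol, is smaller than that of partner A, 14.2 kcal/mol. The 14.2 kcal/mol of electronic energy to distort partner A, the 7.3 kcal/mol of electronic energy to distort partner B and the electronic interaction energy of -19.0 kcal/mol between them add up to the barrier of 2.5 kcal/mol in electronic energy above the separated molecules at B3LYP-D3(BJ)/def2-SVP in the gas phase.

How high is the barrier? In the calculation the step has a barrier of 18.7 kcal/mol in free energy (harmonic, 1 M) above the complex of the two partners at ωB97M-V/def2-TZVP//B3LYP-D3(BJ)/def2-SVP in the gas phase.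

Where does the step end? Computed for it is a reaction energy in free energy (harmonic, 1 M) between the minima at the two ends of the path at ωB97M-V/def2-TZVP//B3LYP-D3(BJ)/def2-SVP in the gas phase that comes to -44.7 kcal/mol.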